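The structures as drawn are these: `c1cc2c([C@@H](CC2)N(C)C[C:3]#[CH:6])cc1O.[N+:8](=[N-:4])=[N:5]c1ccc(OC)cc1>>[n:5]1(-c2ccc(cc2)OC)[cH:6][c:3](CN([C@H]2c3cc(ccc3CC2)O)C)[n:4][n:8]1`. This is a cycloaddition of an azide to a terminal alkyne that gives the 1,4-triazole. In the substrate, C6 carries the terminal hydrogen of the alkyne, and C3 carries a methylene group bound to the amine nitrogen. That nitrogen also bears a methyl group and a five-membered ring fused to a phenol ring. In the anisyl azide, N5 is bonded to the aryl ring, which carries the methoxy group para to it; N8 is the central nitrogen and N4 the terminal one. In the product, C6 is bonded to N5 and C3 to N4, so the triazole ring closes.

The forecaster had the structures, the changing bonds, the method and the questions, and no number. The forecaster reasoned that both new bonds would form in one step, though not quite synchronously. It judged the alkyne to be unactivated, with only a mild inductive pull from the amine and no conjugation. The methoxy group was thought to raise the azide's highest filled orbital slightly and should change the barrier only modestly. The forecaster reasoned that the main cost would be bending the azide and the alkyne away from linearity. The forecaster concluded that a further penalty should apply, since contact between the amine, phenol and aryl groups in the gas phase would be partly lost at the transition state. For the geometry, the forecaster pictured both forming bonds as long. It reasoned that the substituent on C3 would impede approach there, so that C3-N4 should be the longer bond. It reasoned that C6 would be open to approach, so that C6-N5 should be the shorter one.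

OrbMol v2 (a neural network potential) supplied both energies and geometries. The potential imitates ωB97M-V/def2-TZVPD. Energies and geometries both carry a correction from a small network trained on related steps at the potential's target DFT level. Numbers mean gas-phase electronic energy, measured from the two partners' complex. For this step the calculation shows a 22.4 kcal/mol barrier, and the blind forecast of 23.0 kcal/mol for the barrier proved 0.6 kcal/mol too high. The energy of the whole step comes out as a reaction energy of -67.8 kcal/mol between the minima at either end. In the product, the new bonds appear as C6-N5 measuring 1.35 Å at the path's product end and C3-N4 measuring 1.36 Å at the product end. Just one starting arrangement and conformer of the partners was followed.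

Now the bonds at the saddle point; the charges and the Wiberg bond orders stem from GFN2-xTB. Within the two partners, the computed structure has a bond order of 2.57 for C6-C3 at the transition state and a bond order of 2.08 for N8-N4. Between the partners, it has a bond order of 0.24 for C6-N5 and a bond order of 0.27 for C3-N4. The optimised saddle point shows C6-N5 at 2.15 Å at the saddle point, and the forecast of 2.10 Å for C6-N5 lay 0.05 Å too short. At the bond to the terminal nitrogen, the same structure has a C3-N4 length of 2.15 Å at the transition state, and the forecast of 2.22 Å for C3-N4 proved 0.07 Å too long.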